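`C[CH:5]=[CH2:4].C[C-:7]=[N+:3]=[O:6]`

I start with the ring of reacting atoms. At the saddle point C4, C5, O6, N3 and C7 make a ring of five atoms. I trace it round before anything else.

The two molecules are `C[CH:5]=[CH2:4]` and `C[C-:7]=[N+:3]=[O:6]`. In the alkene, C5 carries a methyl group and C4 is the methylene end. In the other molecule C7 carries a methyl group and the formal negative charge, N3 the formal positive charge, and O6 sits at the end.

Now the product, `C[C:7]1=[N:3][O:6][CH:5](C)[CH2:4]1`. C4-C7 forms. C5-O6 forms. That makes two new bonds. C5-C4 drops to a single bond. O6-N3 drops to a single bond. The methyl group on C5 ends up next to O6 in the product ring. Good, the step is clear.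

The saddle point and the minima on both sides were optimised at B3LYP-D3(BJ)/def2-SVP. The other two levels are single points on those geometries. I need a convention before any energy: energies are given in electronic energy at B3LYP-D3(BJ)/def2-SVP in the gas phase, unless something else is named, and a barrier is counted from the separated molecules.

What is open? How much does the barrier move when I go from the geometry's own level to each of the other two? Which way does it move?

I take the shifts before the barriers. Set against B3LYP-D3(BJ)/def2-SVP, M06-2X/def2-TZVP//B3LYP-D3(BJ)/def2-SVP raises the barrier, counted from the separated molecules, by 6.8 kcal/mol, both in electronic energy in the gas phase. I note that and go on to the next level. Set against B3LYP-D3(BJ)/def2-SVP, ωB97M-V/def2-TZVP//B3LYP-D3(BJ)/def2-SVP raises the barrier, counted from the separated molecules, by 4.2 kcal/mol, both in electronic energy in the gas phase.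

How high is the barrier itself at each level? For this cycloaddition, the barrier in electronic energy above the separated molecules in the gas phase, always with the saddle point and the minima on both sides as optimised at B3LYP-D3(BJ)/def2-SVP, comes to 9.4 kcal/mol at B3LYP-D3(BJ)/def2-SVP, 16.2 kcal/mol at M06-2X/def2-TZVP and 13.7 kcal/mol at ωB97M-V/def2-TZVP.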